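Question: for the fragmentation `[H]/[N:1]=[CH:9]/[NH:5][C:6](=O)[CH3:3]>>O=[C:6]=[CH2:3].[NH2:1][CH+:9][NH-:5]`, what did a forecast made from the structures alone say about the barrier, the changing bonds and the look of the transition state, and what does the calculation give for each item?

The forecaster could see the drawn reactant `[H]/[N:1]=[CH:9]/[NH:5][C:6](=O)[CH3:3]`, the two products `O=[C:6]=[CH2:3]` and `[NH2:1][CH+:9][NH-:5]`, the list of bonds that change, and the method and medium. It could see no length, no bond order, no charge and no energy from the calculation. The drawings themselves say this much. In the reactant, H3 sits on the methyl carbon C3, which is bonded to the carbonyl carbon C6. C6 is bonded to N5, N5 to C9, and C9 carries a double bond to N1. Between the two drawings N1-H3 forms, C3-H3 breaks and C6-N5 breaks. The reacting atoms N1, C9, N5, C6, C3 and H3 make a ring of six atoms at the transition state.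

On the barrier, the forecaster reasoned from six-membered eliminations of the same small product out of related amides. It argued that a fairly basic nitrogen lone pair as the taker of H3 should bring the barrier down. It thought that conjugation in the leaving fragment should help as well. A pure functional with a small basis was expected to give rather low barriers. A rotation that turns N1 toward the methyl group was expected to add a small cost.

On the look of the transition state, the forecaster reasoned that the products should lie above the reactant in energy, so that the saddle point should look like the products. It judged the methyl hydrogen to be only weakly acidic, so that its transfer to N1 should be more than evenly shared. From this the forecaster inferred its value for N1-H3. The bond C6-N5 was expected to be markedly stretched from its amide value as C6 rehybridises. The forecaster assumed that the cleavage of this bond would be a little less advanced than the hydrogen transfer, and it chose its value for C6-N5 accordingly.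

The data set of Grambow, Pattanaik and Green gives the saddle point and the energies at B97-D3/def2-mSVP: electronic energies in the gas phase, each side as the set optimised it, the molecules of a side together as one complex. Ours, at B3LYP-D3(BJ)/def2-SVP on the set's geometries, are the bond orders (Wiberg, IAO basis), the IAO charges and any energy named at that level. The set checked that the motion of the imaginary mode fits the bonds that change, and it reports no path followed down from the saddle point.

The hydrogen comes up as the opening item. The optimised structures have a C3-H3 distance of 1.09 Å in the reactant and, at the saddle point, a C3-H3 distance of 1.57 Å at the transition state. On the receiving side the saddle point shows an N1-H3 distance of 1.21 Å, against an N1-H3 distance of 1.02 Å in the products' complex. The blind forecast of 1.25 Å for N1-H3 at the transition state was 0.04 Å too long, which counts as a hit.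

Next comes the bond between the carbonyl carbon and the nitrogen. The calculation finds a C6-N5 distance of 1.40 Å in the reactant and a C6-N5 distance of 1.85 Å at the transition state. For this length, the forecast of 1.95 Å for C6-N5 was 0.10 Å too long, which counts as a hit.

The bond orders describe the same ring from another side. Around H3 they come to a bond order of 0.55 for N1-H3 and a bond order of 0.33 for C3-H3, and for the heavy-atom bond there is a bond order of 0.51 for C6-N5. The three bonds that only change their order show a bond order of 1.56 for C9-N1, a bond order of 1.32 for N5-C9 and a bond order of 1.33 for C3-C6. As shares of the change: N1-H3 stands at 61% of its change in bond order, and C3-H3 stands at 66% of its change in bond order. C6-N5 stands at 56% of its change in bond order. On average the three forming and breaking bonds stand at 61% of their change in bond order, and the ring has a synchronicity of 0.96 at the transition state. On where the saddle point lies between the two sides, the blind forecast that the transition state would be late holds: the saddle point is late.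

The charges can be set side by side for two atoms. The nitrogen of the breaking bond appears as N5 with a charge of -0.30 e in the reactant and as N5 with a charge of -0.48 e at the transition state. The methyl carbon appears as C3 with a charge of -0.44 e in the reactant and as C3 with a charge of -0.57 e at the transition state.

The energies close the answer. The two sides differ by a reaction energy that comes to 35.6 kcal/mol. For the back reaction there is a 27.1 kcal/mol reverse barrier above the products' complex. In the forward direction the data set has a 62.8 kcal/mol barrier above the reactant. The blind forecast of 40.0 kcal/mol for the barrier was 22.8 kcal/mol too low.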